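Take the two molecules as they are drawn, `[OH:7][CH2:8]C(F)F` and `[O:5]=[CH:1]c1ccccc1Cl`, and start with what you can see for yourself. In `[OH:7][CH2:8]C(F)F`, C8 carries O7 and H8, O7 carries H7, and the carbon next to C8 bears two fluorines. In `[O:5]=[CH:1]c1ccccc1Cl`, C1 is a carbonyl carbon, double-bonded to O5, and it sits on a benzene ring; the neighbouring ring carbon bears a chlorine.

Now write the whole step out: `FC(F)[CH2:8][OH:7].Clc1ccccc1[CH:1]=[O:5]>>FC(F)[CH:8]=[O:7].Clc1ccccc1[CH2:1][OH:5]`. Which bonds have to change? Follow the labels and you find that two bonds form, H8-C1 and H7-O5, and two break, H8-C8 and O7-H7. As drawn, C8-O7 rises to a double bond, and C1-O5 drops to a single bond.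

The step drawn here, read from left to right, is an uncatalysed transfer of two hydrogens from an alcohol to a carbonyl group.

What is still open? You cannot read two things off the drawing: how high is the barrier, and how far does that number differ from one level to another? The saddle point and the minima on both sides were optimised at B3LYP-D3(BJ)/def2-SVP, and the other two levels you will meet are single points on those geometries. Here the level is B3LYP-D3(BJ)/def2-SVP in the gas phase, energies are told in electronic energy and a barrier is measured from the separated molecules, save where something else is named.

So what does the geometry's own level say? For this step the calculation gives a barrier of 22.7 kcal/mol at B3LYP-D3(BJ)/def2-SVP in the gas phase, in electronic energy, above the separated molecules. And the two sides of the equation? Between them lies a 10.7 kcal/mol reaction energy at B3LYP-D3(BJ)/def2-SVP in the gas phase, in electronic energy, between the separate, relaxed molecules of the two sides.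

Now keep those geometries and take the next level, ωB97M-V/def2-TZVP. What do you get for the barrier? On the same geometries the calculation yields a barrier of 31.6 kcal/mol at ωB97M-V/def2-TZVP//B3LYP-D3(BJ)/def2-SVP in the gas phase, in electronic energy, above the separated molecules. For the two sides, you have a 9.0 kcal/mol reaction energy at ωB97M-V/def2-TZVP//B3LYP-D3(BJ)/def2-SVP in the gas phase, in electronic energy, between the separate, relaxed molecules of the two sides. How large is the shift? Going from B3LYP-D3(BJ)/def2-SVP to ωB97M-V/def2-TZVP//B3LYP-D3(BJ)/def2-SVP, in electronic energy in the gas phase, raises the barrier, counted from the separated molecules, by 8.9 kcal/mol.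

Put the same questions to ωB97X-D/6-311+G(d,p). Here the calculation arrives at a barrier of 31.3 kcal/mol at ωB97X-D/6-311+G(d,p)//B3LYP-D3(BJ)/def2-SVP in the gas phase, in electronic energy, above the separated molecules. Between the two sides you now find a 9.4 kcal/mol reaction energy at ωB97X-D/6-311+G(d,p)//B3LYP-D3(BJ)/def2-SVP in the gas phase, in electronic energy, between the separate, relaxed molecules of the two sides. And the shift? Going from B3LYP-D3(BJ)/def2-SVP to ωB97X-D/6-311+G(d,p)//B3LYP-D3(BJ)/def2-SVP, in electronic energy in the gas phase, raises the barrier, counted from the separated molecules, by 8.6 kcal/mol.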